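How high is the barrier of the step `Br[C:1]([CH:3]=[CH2:5])=[CH2:2].C[C:8](C)=[CH:4]C(=O)C(F)(F)F>>C[C:8]1(C)[CH2:5][CH:3]=[C:1](Br)[CH2:2][C@@H:4]1C(=O)C(F)(F)F`, and how far does that number differ from level to level?

In the diene `Br[C:1]([CH:3]=[CH2:5])=[CH2:2]`, a bromine atom sits on C1, which carries the methylene end C2 and is joined to C3; C3 in turn carries the second methylene end, C5. In the other reactant, `C[C:8](C)=[CH:4]C(=O)C(F)(F)F`, C8 bears two methyl groups, and its double-bond neighbour C4 bears a hydrogen and the trifluoroacetyl group. Two bonds form, C5-C8 and C2-C4, so a six-membered ring closes in the drawn product `C[C:8]1(C)[CH2:5][CH:3]=[C:1](Br)[CH2:2][C@@H:4]1C(=O)C(F)(F)F`. In that ring C8 holds both methyl groups, C4 holds the trifluoroacetyl group, and the bromine stays on C1. C1-C2 drops to a single bond, C5-C3 drops to a single bond and C8-C4 drops to a single bond, while C3-C1 rises to a double bond.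

The step drawn here, read from left to right, is a Diels-Alder reaction.

The saddle point and the minima on both sides were optimised at B3LYP-D3(BJ)/def2-SVP, and every other level is a single point on those geometries. At the saddle point the reacting atoms form a ring of six atoms, and the transition state is exo, with the trifluoroacetyl carbonyl group s-cis to the reacting C8-C4 double bond. Two questions are open. What does going to each other level do to the barrier of this one saddle point? And what values do the barrier and the reaction energy take at each level?

The setting, unless another is named: electronic energy, B3LYP-D3(BJ)/def2-SVP, the gas phase, with a barrier measured from the separated molecules.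

Take the basis set alone: from B3LYP-D3(BJ)/def2-SVP to B3LYP-D3(BJ)/6-31G(d)//B3LYP-D3(BJ)/def2-SVP the barrier, counted from the separated molecules, moves by 0.7 kcal/mol: the two values count as about the same; both barriers are in electronic energy in the gas phase. Next the basis set stays as it is, with the dispersion correction left off: from B3LYP-D3(BJ)/def2-SVP to B3LYP/def2-SVP//B3LYP-D3(BJ)/def2-SVP the barrier, counted from the separated molecules, rises by 12.3 kcal/mol; both barriers are in electronic energy in the gas phase. With the correction left off and the other basis set in place, from B3LYP-D3(BJ)/def2-SVP to B3LYP/6-31G(d)//B3LYP-D3(BJ)/def2-SVP the barrier, counted from the separated molecules, rises by 11.6 kcal/mol; both barriers are in electronic energy in the gas phase. Two levels with other functionals and another basis set remain. For the first of them, from B3LYP-D3(BJ)/def2-SVP to ωB97X-D/def2-TZVP//B3LYP-D3(BJ)/def2-SVP the barrier, counted from the separated molecules, rises by 8.1 kcal/mol; both barriers are in electronic energy in the gas phase. For the second, from B3LYP-D3(BJ)/def2-SVP to ωB97M-V/def2-TZVP//B3LYP-D3(BJ)/def2-SVP the barrier, counted from the separated molecules, rises by 7.1 kcal/mol; both barriers are in electronic energy in the gas phase.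

The barriers themselves come in the same order of levels. The starting point is a barrier of 13.8 kcal/mol in electronic energy above the separated molecules at B3LYP-D3(BJ)/def2-SVP in the gas phase. Beside it stands a barrier of 13.1 kcal/mol in electronic energy above the separated molecules at B3LYP-D3(BJ)/6-31G(d)//B3LYP-D3(BJ)/def2-SVP in the gas phase. With the correction left off, the calculation gives a barrier of 26.1 kcal/mol in electronic energy above the separated molecules at B3LYP/def2-SVP//B3LYP-D3(BJ)/def2-SVP in the gas phase, and then a barrier of 25.4 kcal/mol in electronic energy above the separated molecules at B3LYP/6-31G(d)//B3LYP-D3(BJ)/def2-SVP in the gas phase. The two remaining levels come to a barrier of 21.9 kcal/mol in electronic energy above the separated molecules at ωB97X-D/def2-TZVP//B3LYP-D3(BJ)/def2-SVP in the gas phase and a barrier of 20.9 kcal/mol in electronic energy above the separated molecules at ωB97M-V/def2-TZVP//B3LYP-D3(BJ)/def2-SVP in the gas phase.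

Now the reaction energies, again in that order. For the two levels with the correction, the step has a reaction energy of -40.9 kcal/mol in electronic energy between the separate, relaxed molecules of the two sides at B3LYP-D3(BJ)/def2-SVP in the gas phase and a reaction energy of -41.1 kcal/mol in electronic energy between the separate, relaxed molecules of the two sides at B3LYP-D3(BJ)/6-31G(d)//B3LYP-D3(BJ)/def2-SVP in the gas phase. With the correction left off, it has a reaction energy of -30.0 kcal/mol in electronic energy between the separate, relaxed molecules of the two sides at B3LYP/def2-SVP//B3LYP-D3(BJ)/def2-SVP in the gas phase and a reaction energy of -30.2 kcal/mol in electronic energy between the separate, relaxed molecules of the two sides at B3LYP/6-31G(d)//B3LYP-D3(BJ)/def2-SVP in the gas phase. The two remaining levels assign it a reaction energy of -42.0 kcal/mol in electronic energy between the separate, relaxed molecules of the two sides at ωB97X-D/def2-TZVP//B3LYP-D3(BJ)/def2-SVP in the gas phase and a reaction energy of -42.9 kcal/mol in electronic energy between the separate, relaxed molecules of the two sides at ωB97M-V/def2-TZVP//B3LYP-D3(BJ)/def2-SVP in the gas phase.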